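The question: what has to happen at the labelled atoms in `O=[C:3]=[CH:2]Br.C1C[CH:4]=[CH:1]O1>>O=[C:3]1[C@H:2](Br)[C@@H:1]2OCC[C@H:4]12`, and how high is the barrier to it?

Two bonds have to be made, C2-C1 and C3-C4. No bond has to break outright: C2-C3 drops to a single bond, and C4-C1 drops to a single bond. The partners are bromoketene, `O=[C:3]=[CH:2]Br`, and 2,3-dihydrofuran, `C1C[CH:4]=[CH:1]O1`. In bromoketene, C3 is the central carbon of the cumulated chain, with one double bond to oxygen and one to C2, and C2 carries the bromine and a hydrogen. In dihydrofuran, C1 and C4 are the two alkene carbons of a five-membered ring. C1 is attached to the ring oxygen, C4 is attached to a ring methylene group, and each carries one hydrogen.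

The new bonds join the ends in one definite sense: the bromine-bearing C2 joins the oxygen-bearing C1, and the carbonyl carbon C3 joins C4. Every atom of both partners stays in the product, `O=[C:3]1[C@H:2](Br)[C@@H:1]2OCC[C@H:4]12`. Its four carbons C1, C2, C3 and C4 now form a closed ring, a cyclobutanone, in which C3 keeps its double bond to oxygen. That four-membered ring shares C1 and C4 with the original five-membered ring, which still holds its oxygen and its two methylene groups, and the product is therefore bicyclic. C1, C2 and C4 each end up with four single-bonded neighbours, and all three are drawn as stereocentres. C2 keeps its bromine and its hydrogen.

No structure was relaxed in a solvent: each number there rests on single points at the gas-phase geometries and is set against the gas phase; energies are electronic, at B3LYP-D3(BJ)/def2-SVP, the barrier counted from the complex of the two partners; 0.5 kcal/mol or less counts as about the same.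

The calculation gives this step a barrier of 7.0 kcal/mol in the gas phase.

In acetonitrile the conductor-like model lowers the barrier by 6.2 kcal/mol and SMD lowers it by 6.7 kcal/mol.

In toluene the conductor-like model lowers the barrier by 3.2 kcal/mol and SMD lowers it by 3.2 kcal/mol.

Of the two solvents in the conductor-like model, acetonitrile gives the lower barrier, by 3.0 kcal/mol.

By charge is meant the IAO charge.

The labelled atoms are, as drawn, C1 and C4, the alkene carbons of dihydrofuran, and C2 and C3, the ketene carbons; C2-C1 and C3-C4 form at them, and C2-C3 and C4-C1 each drop to a single bond.

At the transition state the labelled atoms bear about as much charge, signs aside, as at the reactant end of the path.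

Take 100 steps computed alike whose labelled atoms bear about as much charge, signs aside, at the transition state: acetonitrile in the conductor-like model lowers the barrier in 51 of them, leaves it about the same in 33 and raises it in 16; this step is among the 51 with the lower barrier; in SMD acetonitrile lowers this step's barrier.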